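The reaction as drawn is `c1ccc([N-:8][N+:2]#[CH:9])cc1.CC(=O)[N:5]=[C:7]=[S:3]>>CC(=O)[n:5]1[cH:9][n:2][n:8](-c2ccccc2)[c:7]1=[S:3]`. On the left stand two open-chain partners. One has a phenyl ring on N8, and N8 carries the formal negative charge. N8 is bonded to N2, which carries the formal positive charge, and N2 is triply bonded to C9, a carbon with one hydrogen. The other partner has an acetyl group on N5. N5 is doubly bonded to C7, and C7 is doubly bonded to S3.

On the right stands a five-membered ring. Its nitrogens carry the acetyl group and the phenyl ring, and its ring carbon next to both of them carries the sulfur.

Which bonds must form to close it? Two bonds form, C9-N5 and N8-C7, while N5-C7 drops to a single bond and N2-C9 drops to a double bond.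

As drawn, from left to right, this step is a 1,3-dipolar cycloaddition of a nitrile imine to an isothiocyanate.

This way round at the carbon-nitrogen double bond is one of several ways in which these two partners could add: at either double bond of the isothiocyanate group, and either way round at each; calculation alone does not settle which way such partners take in an experiment.

How high is the barrier of this step, and how many values does one saddle point carry? Which way does each added energy term move it? Where does the step end?

A number needs its convention, which here is the setting, unless another is named: electronic energy, ωB97M-V/def2-TZVP//B3LYP-D3(BJ)/def2-SVP, the gas phase, with a barrier measured from the separated molecules. In this setting the step has a barrier that comes to 9.9 kcal/mol above the separated molecules, in electronic energy at ωB97M-V/def2-TZVP//B3LYP-D3(BJ)/def2-SVP in the gas phase.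

Zero-point energy is the energy that a molecule's vibrations retain in their lowest state. With that term included, the step has a barrier that comes to 10.5 kcal/mol above the separated molecules, in electronic energy with zero-point energy at ωB97M-V/def2-TZVP//B3LYP-D3(BJ)/def2-SVP in the gas phase.

What does the thermal correction to enthalpy do? For this saddle point, the barrier, counted from the separated molecules, moves by 0.4 kcal/mol when enthalpy takes the place of electronic energy at B3LYP-D3(BJ)/def2-SVP in the gas phase: the two values count as about the same.

The next kind of energy is free energy. The same saddle point carries a barrier that comes to 23.3 kcal/mol above the separated molecules, in free energy (harmonic, 1 atm) at ωB97M-V/def2-TZVP//B3LYP-D3(BJ)/def2-SVP in the gas phase.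

What happens once the low modes get their own treatment? The step then has a barrier that comes to 24.3 kcal/mol above the separated molecules, in free energy (low modes after Grimme, 1 atm) at ωB97M-V/def2-TZVP//B3LYP-D3(BJ)/def2-SVP in the gas phase.

The standard state remains as the final term. Harmonic modes give a barrier that comes to 21.4 kcal/mol above the separated molecules, in free energy (harmonic, 1 M) at ωB97M-V/def2-TZVP//B3LYP-D3(BJ)/def2-SVP in the gas phase. The low-mode treatment gives a barrier that comes to 22.4 kcal/mol above the separated molecules, in free energy (low modes after Grimme, 1 M) at ωB97M-V/def2-TZVP//B3LYP-D3(BJ)/def2-SVP in the gas phase.

What lies at the far end of the path, where the ring is closed? The path shows a reaction energy of -72.6 kcal/mol between the minima at the two ends of the path, in electronic energy at ωB97M-V/def2-TZVP//B3LYP-D3(BJ)/def2-SVP in the gas phase. It also shows a reaction energy of -65.1 kcal/mol between the minima at the two ends of the path, in electronic energy at B3LYP-D3(BJ)/def2-SVP in the gas phase.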